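Okay, how high is the barrier when these rings squeeze past each other? Start with the drawing: `c1(C(=O)Nc2c[c:8]([c:6]([cH:4]c2)-[c:3]2[cH:10]nc3cc(c[cH:1][n:2]32)OC)[CH3:7])oc(cc1)[N+]([O-])=O` The moving part is C3-C6, the bond joining the five-membered ring of a fused bicycle to a benzene ring. What happens here is the passage of two joined aromatic rings through a common plane. A methoxy group sits on the six-membered ring of the bicycle, and an amide links the benzene ring to a nitrofuran. Coordinates and energies were obtained with OrbMol v2, which is a neural network potential. Of the four atoms beside the axis, N2 belongs to a fused ring, C10 bears a hydrogen, C8 bears a methyl group and C4 bears a hydrogen. Going through the plane brings N2 past C4 and C10 past C8. Only this passage was computed, not the one that brings N2 past C8.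

The forecaster, given only the drawing and the motion, treated the methoxy group, the amide and the nitrofuran as remote groups that tuned the conjugation across C3-C6 only a little, and let the contacts in the flat form govern the barrier. On one side H4 met H1, a contact judged as tight as that of ortho hydrogens in a biaryl or somewhat worse, because the fused ring held H1 pointing toward the benzene ring. On the other side the methyl on C8 met H10, a contact eased by the wide exterior angles of the five-membered ring but still a real clash. This flat form looked like the easier of the pair, since it kept the methyl away from H1, yet both sides were strained at once and in-plane bending offered only partial relief. The forecaster pictured a strongly twisted minimum, stopping short of perpendicular because some conjugation between the electron-rich bicycle and the benzene ring survived. Little conjugation was gained on reaching the flat form, so the forecaster settled on a moderate barrier, near that of an ortho-methylated biaryl.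

Now the calculation, geometry first. In the starting form the twist of one ring against the other is about 55°, at the top of the barrier 0°, in the final form about 55°. On the twist at the start the forecaster said 65°, which is about 10° too wide. At the top of the barrier, where N2 meets C4, H1···H4 is down to 1.63 Å. Where C10 passes C8, the nearest approach is H10···H7 at 2.01 Å. C3-C6 runs from 1.47 Å through 1.48 Å at the top of the barrier to 1.47 Å. The angle C10-C3-C6 goes from 133° through 130° at the top of the barrier to 133°. Then the energy. Counting starts at the first minimum, in gas-phase electronic energy. The passage costs a barrier of 9.5 kcal/mol. The path started from a single starting conformer. For the barrier the forecast was 6.5 kcal/mol, 3.0 kcal/mol too low. End minus start is 0.1 kcal/mol, too little to call one the lower. The potential imitates ωB97M-V/def2-TZVPD.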